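What can be read off the drawing before anything is computed? The 3-nitrophenyl member is drawn as `O=[N+]([O-])c1cccc(C[CH2:7][C:6](=O)[CH:2]=[N+:4]=[N-:8])c1>>[N:8]#[N:4].O=[N+]([O-])c1cccc(C[CH2:7][CH:2]=[C:6]=O)c1`, and the cyclobutyl member as `O=[C:6]([CH:2]=[N+:4]=[N-:8])[CH2:7]CC1CCC1>>[N:8]#[N:4].O=[C:6]=[CH:2][CH2:7]CC1CCC1`. In both, the diazo carbon C2 sits on the carbonyl carbon C6, and C6 carries the methylene C7. The drawn change is the same in both: C7-C2 forms, C7-C6 breaks, C2-N4 breaks, and the product beside dinitrogen is a ketene. On C7 hangs a second methylene, and only beyond it do the members part: a 3-nitrophenyl ring in one, a cyclobutyl ring in the other. The varied group therefore sits on no reacting atom and next to none.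

What should so remote a change do? One would expect C7 to give electron density to C2 as dinitrogen departs. The forecaster reasoned that a richer migrating carbon would move more easily. The nitro-substituted ring should slightly drain C7 by induction, while the cyclobutyl ring should leave it richer. The forecaster expected the cyclobutyl member to have the lower barrier. It reasoned that two saturated carbons would attenuate the difference.

How high are the barriers? What follows is electronic energy at ωB97M-V/def2-TZVP on geometries from B3LYP-D3(BJ)/def2-SVP in the gas phase wherever nothing else is named, with each barrier counted from the reactant at its lowest located minimum. The blind forecast that the cyclobutyl member would have the lower barrier holds: the barrier in electronic energy above the reactant at its lowest located minimum at ωB97M-V/def2-TZVP//B3LYP-D3(BJ)/def2-SVP in the gas phase for the 3-nitrophenyl member, 35.1 kcal/mol, is higher than that for the cyclobutyl member, 33.4 kcal/mol. On the size of the gap, the blind forecast of 1.2 kcal/mol for the gap by which the cyclobutyl member would lie below the other, both barriers taken in electronic energy above the reactant at its lowest located minimum at ωB97M-V/def2-TZVP//B3LYP-D3(BJ)/def2-SVP in the gas phase, came out 0.5 kcal/mol too small, which counts as a hit. Taken from one member to the other, the barrier in electronic energy above the reactant at its lowest located minimum at ωB97M-V/def2-TZVP//B3LYP-D3(BJ)/def2-SVP in the gas phase of the 3-nitrophenyl member lies 1.7 kcal/mol above that of the cyclobutyl member.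

What has to be known next is how the bonds stand at each saddle point. The varied chain hangs from C7, and the two bonds to ask about are those at C7. C7-C6 at the transition state of the cyclobutyl member, 1.59 Å, is shorter than C7-C2, 2.23 Å. And in the other member? C7-C2 at the transition state of the 3-nitrophenyl member, 2.22 Å, is longer than C7-C6, 1.60 Å.

How far has each bond come? By bond order is meant the Wiberg bond order in the IAO basis, at B3LYP-D3(BJ)/def2-SVP. The bond to the departing nitrogen is the one to test against the pair at C7. At the transition state of the cyclobutyl member, C7-C2 is less advanced than C2-N4, and at the transition state of the cyclobutyl member, C7-C6 is less advanced than C2-N4. Turning to the 3-nitrophenyl member, at the transition state of the 3-nitrophenyl member, C7-C2 is less advanced than C2-N4, and at the transition state of the 3-nitrophenyl member, C2-N4 is further along than C7-C6. Set side by side, the two members are about the same in the C7-C2 distance, the C7-C6 distance, the C2-N4 distance, the mean share of their change in bond order that the three forming and breaking bonds have made and the synchronicity, all at the transition state.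

Where does the step end? The reaction energy in electronic energy between the separate, relaxed molecules of the two sides at ωB97M-V/def2-TZVP//B3LYP-D3(BJ)/def2-SVP in the gas phase for the cyclobutyl member, -32.3 kcal/mol, and that for the 3-nitrophenyl member, -31.6 kcal/mol, are about the same.

What do the two barriers come to with the method behind the geometries? The barrier in electronic energy above the reactant at its lowest located minimum at B3LYP-D3(BJ)/def2-SVP in the gas phase for the cyclobutyl member, 43.6 kcal/mol, and that for the 3-nitrophenyl member, 44.1 kcal/mol, are about the same.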